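A: Start with the drawing: `c1ccc(/[CH:5]=[CH:8]\[CH2:6][O:3][C:1]#[N:2])nc1>>c1ccc([C@@H:5]([N:2]=[C:1]=[O:3])[CH:8]=[CH2:6])nc1`. On the left, C5 carries the pyridine ring, with the ring nitrogen on the neighbouring ring atom, and C5 is joined by a double bond to C8. C8 is joined to the methylene carbon C6, and C6 holds O3, which carries the cyano group: C1, triple-bonded to N2.

B: And on the right?

A: N2 is bonded to C5, C1 stands between N2 and O3 in an isocyanate group, and C6 is a methylene end, double-bonded to C8.

B: Which bonds change, then?

A: N2-C5 forms and O3-C6 breaks. C1-O3 rises to a double bond, and C6-C8 rises to a double bond. C8-C5 drops to a single bond, and N2-C1 goes from a triple to a double bond.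

B: What kind of step is that?

A: As drawn, from left to right, this step is a [3,3]-sigmatropic rearrangement of an allylic cyanate or thiocyanate to an isocyanate or isothiocyanate.

B: And the shape at the saddle point?

A: The reacting atoms form a ring of six atoms there: N2, C1, O3, C6, C8 and C5.

B: What is open, then? How high is the saddle point, from where is that height counted, and how does the number vary with the method?

A: Fix the terms: the setting, unless another is named: electronic energy, ωB97M-V/def2-TZVP//B3LYP-D3(BJ)/def2-SVP, the gas phase, with a barrier measured from the reactant at its lowest located minimum.

B: And the height?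

A: For this saddle point the calculation finds a barrier of 20.8 kcal/mol at ωB97M-V/def2-TZVP//B3LYP-D3(BJ)/def2-SVP in the gas phase, in electronic energy, above the reactant at its lowest located minimum.

B: From where else can the climb be counted?

A: The minimum at the reactant end of the path is a starting point of its own. Counted that way, the step has a barrier of 19.2 kcal/mol at ωB97M-V/def2-TZVP//B3LYP-D3(BJ)/def2-SVP in the gas phase, in electronic energy, above the minimum at the reactant end of the path.

B: Now keep the geometries and vary the method. What comes out?

A: On the geometries optimised at B3LYP-D3(BJ)/def2-SVP, the saddle point's and those of the minima on both sides, the barrier in electronic energy above the reactant at its lowest located minimum in the gas phase comes to 15.5 kcal/mol at B3LYP-D3(BJ)/def2-SVP, 13.3 kcal/mol at B3LYP-D3(BJ)/def2-TZVP, 24.1 kcal/mol at M06-2X/def2-TZVP and 20.8 kcal/mol at ωB97M-V/def2-TZVP.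

B: How does the triple-zeta basis compare with the level of the geometries?

A: Set against B3LYP-D3(BJ)/def2-SVP, B3LYP-D3(BJ)/def2-TZVP//B3LYP-D3(BJ)/def2-SVP lowers the barrier, counted from the reactant at its lowest located minimum, by 2.2 kcal/mol; both barriers are in electronic energy in the gas phase.

B: And M06-2X/def2-TZVP?

A: Set against B3LYP-D3(BJ)/def2-SVP, M06-2X/def2-TZVP//B3LYP-D3(BJ)/def2-SVP raises the barrier, counted from the reactant at its lowest located minimum, by 8.6 kcal/mol; both barriers are in electronic energy in the gas phase.

B: Where does the step lead?

A: The step has a reaction energy of -26.3 kcal/mol at ωB97M-V/def2-TZVP//B3LYP-D3(BJ)/def2-SVP in the gas phase, in electronic energy, between the minima at the two ends of the path. The same path shows a reaction energy of -27.1 kcal/mol at B3LYP-D3(BJ)/def2-SVP in the gas phase, in electronic energy, between the minima at the two ends of the path.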